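Notes to self on this step. Start with the left-hand molecule, `C[N+:3](=[CH2:9])[N-:5]C(=O)C(F)(F)F`. N3 is the centre of the chain C9, N3, N5. It carries a methyl group and a formal positive charge, and it is double-bonded to C9, a methylene end with two hydrogens. N5, next door, carries the formal negative charge and a trifluoroacetyl group, attached through the carbonyl carbon. The second molecule is `FC(F)(F)C[C:6]#[CH:1]`, a terminal alkyne. C1 carries one hydrogen. C6 carries a methylene that leads on to a trifluoromethyl group, so the fluorines sit on the carbon two bonds away from C6.

The whole step as drawn is `C[N+:3](=[CH2:9])[N-:5]C(=O)C(F)(F)F.FC(F)(F)C[C:6]#[CH:1]>>C[N:3]1[CH2:9][CH:1]=[C:6](CC(F)(F)F)[N:5]1C(=O)C(F)(F)F`. The step drawn here, read from left to right, is a 1,3-dipolar cycloaddition of an azomethine imine to an alkyne.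

Two bonds form: C9-C1 and N5-C6. Read the ends off the labels: the methylene carbon goes to the terminal alkyne carbon, and the nitrogen with the acyl group goes to the carbon with the side chain. C9-N3 drops to a single bond. C1-C6 is drawn triple on the left and double on the right. N3 ends up neutral with its methyl group still on it, and N5 keeps its trifluoroacetyl group. Every hydrogen stays on its carbon in the drawing. The drawn product holds a five-membered ring with the two nitrogens bonded to each other.

Conventions for the numbers come next. The bond orders are of Wiberg's kind, in the IAO basis and the charges are IAO charges. What follows is electronic energy at B3LYP-D3(BJ)/def2-SVP in the gas phase, with each barrier counted from the complex of the two partners, wherever nothing else is named.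

Now walk the path from the reactant end, keeping an eye on C9-C1 and N5-C6. 25% into the stretch of the path in which the bonds change, the electronic energy at B3LYP-D3(BJ)/def2-SVP in the gas phase stands at 7.8 kcal/mol above the complex of the two partners; C9-C1 is 2.33 Å long (bond order 0.23), N5-C6 is 2.40 Å long (0.16).

Where does the transition state lie? The transition state lies at 29% of the stretch of the path in which the bonds change.

How high is it? The climb comes out as an 8.1 kcal/mol barrier in electronic energy above the complex of the two partners at B3LYP-D3(BJ)/def2-SVP in the gas phase. Beside it stands a 10.6 kcal/mol barrier in electronic energy above the complex of the two partners at ωB97M-V/def2-TZVP//B3LYP-D3(BJ)/def2-SVP in the gas phase.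

How far have the bond changes come at that transition state? Judged by how far the bond changes have come at the transition state, 23% on average (under 40% early, over 60% late), the transition state is early; the per cent of the stretch says where it lies on the way, which is another measure. Along the path the bonds change in one stage.

Then C9-C1 and N5-C6 again, on the product side of the saddle point. 75% into the stretch of the path in which the bonds change, the electronic energy at B3LYP-D3(BJ)/def2-SVP in the gas phase stands at 25.8 kcal/mol below the complex of the two partners; C9-C1 is 1.65 Å long (bond order 0.91), N5-C6 is 1.87 Å long (0.70). The point at 75% of that stretch is not the path's end: its energy stands 37.5 kcal/mol above the minimum at the product end of the path. The calculation gives a reaction energy of -63.3 kcal/mol in electronic energy between the minima at the two ends of the path at B3LYP-D3(BJ)/def2-SVP in the gas phase.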